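Two bonds have to be made and one broken in `[F:3][C:5][Cl:4].C[SiH:2](C)c1cccc(C#N)c1>>C[Si:2](C)(c1cccc(C#N)c1)[C@H:5]([F:3])[Cl:4]`: C5-Si2 forms, C5-H2 forms, and Si2-H2 breaks. All three of these bonds run among the same three atoms, C5, Si2 and H2, and H2 is the atom that changes partner: it is bonded to Si2 on the left of the arrow and to C5 on the right.

The step drawn here, read from left to right, is an insertion of a singlet carbene into the Si-H bond of a hydrosilane.

On the left, C5 is the carbene carbon and carries F3 and Cl4 as its two neighbours. Its partner is the hydrosilane `C[SiH:2](C)c1cccc(C#N)c1`, in which Si2 holds two methyl groups, H2 and a benzene ring with a cyano group meta to silicon. On the right, C5 has four neighbours, namely Si2, F3, Cl4 and the former H2, and it is a stereocentre as drawn. Si2 has four neighbours on both sides of the arrow, with C5 in the place of H2. The methyl groups, the ring and the cyano group stay as drawn.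

To follow C5, Si2 and H2 along the path, two conventions are needed. Throughout, the level is B3LYP-D3(BJ)/def2-SVP in the gas phase, the energies are given in electronic energy and a barrier is counted from the complex of the two partners, unless something else is named. Likewise, the charges are IAO charges and the bond orders are of Wiberg's kind, in the IAO basis.

Where do C5, Si2 and H2 stand near the middle of the stretch in which the bonds change? 49% into the stretch of the path in which the bonds change, the electronic energy at B3LYP-D3(BJ)/def2-SVP in the gas phase stands at 5.7 kcal/mol above the complex of the two partners; C5-Si2 is 2.46 Å long (bond order 0.24), C5-H2 is 1.89 Å long (0.21), Si2-H2 is 1.52 Å long (0.71).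

Where along that stretch does the transition state lie? The transition state comes at 62% of the stretch of the path in which the bonds change.

How high is the climb to it? The calculation gives a 6.5 kcal/mol barrier at B3LYP-D3(BJ)/def2-SVP in the gas phase, in electronic energy, above the complex of the two partners. Beside it stands a 7.1 kcal/mol barrier at ωB97M-V/def2-TZVP//B3LYP-D3(BJ)/def2-SVP in the gas phase, in electronic energy, above the complex of the two partners.

How far have C5-Si2, C5-H2 and Si2-H2 come on average at the transition state? Early or late is judged here by the bond orders: on average the three forming and breaking bonds have come 36% of their way at the transition state (early under 40%, late over 60%), which makes it early; the place on the way, in per cent of the stretch, is a second measure. The path runs in one stage.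

Where do C5-Si2, C5-H2 and Si2-H2 stand at the close of the stretch in which the bonds change? 100% into the stretch of the path in which the bonds change, the electronic energy at B3LYP-D3(BJ)/def2-SVP in the gas phase stands at 27.7 kcal/mol below the complex of the two partners; C5-Si2 is 2.01 Å long (bond order 0.74), C5-H2 is 1.12 Å long (0.91), Si2-H2 is 2.14 Å long (0.03).

From the point at 100% of that stretch the energy has 42.9 kcal/mol yet to fall to the minimum at the product end of the path. The computed step carries a reaction energy of -70.6 kcal/mol at B3LYP-D3(BJ)/def2-SVP in the gas phase, in electronic energy, between the minima at the two ends of the path.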